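The question: for the step `C[C:2](=[O:8])/[CH:4]=[CH:1]/Cl.C[C:7](C)=[CH:3]c1ccco1>>C[C:2]1=[CH:4][C@H:1](Cl)[C:7](C)(C)[C@H:3](c2ccco2)[O:8]1`, how high is the barrier, how long are the two forming bonds at the transition state, and what does that transition state look like?

A forecaster could see the structures, the bonds that change, the level, the medium and the question, and it could see no number from the calculation. The step drawn here, read from left to right, is a hetero-Diels-Alder reaction of a heterodiene with an alkene. Partner A is `C[C:2](=[O:8])/[CH:4]=[CH:1]/Cl`, which bears C1, C2, C4 and O8, and partner B is `C[C:7](C)=[CH:3]c1ccco1`, which bears C3 and C7.

The drawn structures give the following. Partner A is an open chain that runs from the carbonyl oxygen O8 through C2 and C4 to C1. C2 bears a methyl group and C1 bears the chlorine. In partner B, C7 bears two methyl groups, and C3 bears the furan ring and is double-bonded to C7. Two bonds form: C1-C7 and O8-C3. They close a ring of six atoms in the product, namely O8, C2, C4, C1, C7 and C3. In that ring C4-C2 rises to a double bond, while C1-C4, C2-O8 and C7-C3 each drop to a single bond.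

The forecaster reasoned that the carbonyl and the chlorine made partner A electron-poor, and that the furan ring made partner B electron-rich. It concluded that electrons would flow from the alkene into the conjugated ketone. The forecaster thought that the furan ring would stabilise positive character at C3, which would leave C7 as the nucleophilic end. C1, at the far end of the conjugated system, should be the electrophilic end. The forecaster inferred that C1-C7 would lead and that O8-C3 would trail, staying a long contact at the transition state. The forecaster assumed that the two methyl groups on C7 would keep C1-C7 somewhat long as well. For the barrier, the forecaster argued that the polarisation from the furan ring and the chlorine would hold it down, and that the two methyl groups on C7 would push it up a little. The forecaster judged the transition state central, since one bond would be on its way and the other would have only begun.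

The calculation now takes these items one at a time. Unless the sentence names something else, read every energy as electronic energy at ωB97M-V/def2-TZVP on geometries from B3LYP-D3(BJ)/def2-SVP in the gas phase and every barrier as measured from the separated molecules.

The energies come before the geometry, and the frontier orbitals come before the energies. The separate molecules offer the HOMO of partner B at -5.5 eV at B3LYP-D3(BJ)/def2-SVP and the LUMO of partner A at -1.9 eV at B3LYP-D3(BJ)/def2-SVP. Across the two possible pairings, the gap from the HOMO of partner A to the LUMO of partner B at B3LYP-D3(BJ)/def2-SVP, 6.4 eV, is larger than the gap from the HOMO of partner B to the LUMO of partner A at B3LYP-D3(BJ)/def2-SVP, 3.6 eV. Both molecules deform on the way to the transition state, and the 22.9 kcal/mol of electronic energy to distort partner A, the 18.4 kcal/mol of electronic energy to distort partner B and the electronic interaction energy of -22.1 kcal/mol between them add up to the barrier of 19.2 kcal/mol in electronic energy above the separated molecules at B3LYP-D3(BJ)/def2-SVP in the gas phase. The climb of the step comes out as a 27.1 kcal/mol barrier above the separated molecules, in electronic energy at ωB97M-V/def2-TZVP//B3LYP-D3(BJ)/def2-SVP in the gas phase. The blind forecast of 17.0 kcal/mol for the barrier in electronic energy above the separated molecules at ωB97M-V/def2-TZVP//B3LYP-D3(BJ)/def2-SVP in the gas phase was 10.1 kcal/mol too low. The step as a whole comes with a reaction energy of -28.3 kcal/mol between the separate, relaxed molecules of the two sides, in electronic energy at ωB97M-V/def2-TZVP//B3LYP-D3(BJ)/def2-SVP in the gas phase.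

Next is the geometry of the saddle point. The reacting atoms form a ring of six atoms there, in an endo arrangement. The optimised structure has C1-C7 measuring 1.99 Å at the transition state. The forecast of 2.20 Å for C1-C7 was 0.21 Å too long. The path goes on to C1-C7 measuring 1.55 Å at the product end of the path. The second forming bond appears as O8-C3 measuring 2.21 Å at the transition state. The forecast of 2.70 Å for O8-C3 was 0.49 Å too long. At the end of the path stands O8-C3 measuring 1.43 Å at the product end of the path.

What remains is the look of the transition state, and for that the bonding is needed. By bond order is meant the Wiberg bond order in the IAO basis, by charge the IAO charge, at B3LYP-D3(BJ)/def2-SVP. For the forming bonds, the bond order of C1-C7 at the transition state, 0.53, is larger than that of O8-C3, 0.25. Within the old frame of partner A the calculation has a C4-C2 bond order of 1.35 at the transition state, a C1-C4 bond order of 1.32 and a C2-O8 bond order of 1.47. The old double bond of partner B stands at a C7-C3 bond order of 1.29. C1-C7 stands at 55% of its change in bond order, and O8-C3 stands at 27% of its change in bond order. Along the path the bonds change in one stage. Along the path O8-C3 lags behind C1-C7. The two forming bonds have made 41% of their change in bond order on average at the transition state. The blind forecast that the transition state would be central holds: this is a central transition state.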